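Which bonds change in this step, between which atoms, and what barrier does the calculation give it? On the left of `C[C:9](=O)[C@:6]1(C)[CH:1]=[CH:2][C:5](C)=[CH:8]1>>C[C:9](=O)[C@@H:8]1[C:6](C)=[CH:1][CH:2]=[C:5]1C`, C6 is a ring carbon with four bonds to carbon: it bears a methyl group and an acetyl group, whose carbonyl carbon is C9, and it is joined to C1 and C8 within the ring. C2-C1 and C8-C5 are the two double bonds of this five-membered ring. C1, C2 and C8 each carry one hydrogen, and C5 carries the second ring methyl group. C9 is bonded to its oxygen, to the methyl group of the acetyl group and to C6. The step drawn here, read from left to right, is a [1,5]-sigmatropic shift of an acyl group around a cyclopentadiene ring. C8, the carbon that takes up the acetyl group, is a direct ring neighbour of C6. The bond C9-C6 breaks and the new bond C9-C8 forms. Four ring bonds change their order in the same step: C6-C1 rises to a double bond, C5-C2 rises to a double bond, C8-C5 drops to a single bond, and C2-C1 drops to a single bond. The ring stays five-membered, and no hydrogen changes its carbon. The carbon-oxygen double bond of the acetyl group is drawn alike on both sides. New in the product, `C[C:9](=O)[CH:8]1[C:6](C)=[CH:1][CH:2]=[C:5]1C`, is the saturated ring carbon C8, which bears the acetyl group and its hydrogen, while C6 keeps its methyl group and is now doubly bonded within the ring. The stereocentre of the reactant is C6; the product has none, as the two ring branches at C8 differ only in their labels. Counted from the reactant at its lowest located minimum: electronic energies, gas phase, geometries from B3LYP-D3(BJ)/def2-SVP throughout. At B3LYP/def2-SVP this step's barrier is 26.2 kcal/mol, at B3LYP-D3(BJ)/def2-SVP 26.7 kcal/mol: a move by +0.5 kcal/mol. In its class, 136 steps computed alike, the same change comes to +0.4 kcal/mol in the median and to between -0.3 kcal/mol and +1.2 kcal/mol in eight of ten: this step lies inside that span. Between B3LYP/def2-SVP and B3LYP-D3(BJ)/def2-SVP the class's median move is small, +0.4 kcal/mol: on a next step of this class computed alike it is the allowance that counts: 0.8 kcal/mol around the barrier at B3LYP/def2-SVP with the median added, as in eight of ten or more of these steps. For this step the sum is 26.6 kcal/mol and the barrier at B3LYP-D3(BJ)/def2-SVP 26.7 kcal/mol: 0.1 kcal/mol apart, within the allowance; with nothing added the two barriers lie 0.5 kcal/mol apart; this step is itself among the 136 steps counted.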